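Which bonds have to be made and which broken in `O=C[C@@]1(Cl)C[C@@H:3]2[CH:4]=[CH:9][C@H:7]1[C:5](=O)[O:1]2>>O=[C:5]=[O:1].O=C[C@@]1(Cl)C[CH:3]=[CH:4][CH:9]=[CH:7]1`?

C7-C5 and C3-O1 are the two bonds that break, and no bond joins atoms that were apart in the reactant. The step drawn here, read from left to right, is a retro-Diels-Alder loss of carbon dioxide from the bicyclic adduct of a 2-pyrone and an alkene. The reactant `O=C[C@@]1(Cl)C[C@@H:3]2[CH:4]=[CH:9][C@H:7]1[C:5](=O)[O:1]2` is a bicycle built on a six-membered carbocycle that holds C3, C4, C9 and C7; C3 and C7 are its bridgeheads, each with one hydrogen. Next to C3 in that ring stands a methylene group, and next to C7 stands the ring carbon that bears chlorine and an aldehyde group. The one carbon-carbon double bond of the reactant lies between C4 and C9. A cyclic ester bridges C3 and C7: C3 is bonded to O1, O1 to C5, and C5 to C7, and C5 also carries a doubly bonded oxygen. That bridge leaves as carbon dioxide `O=[C:5]=[O:1]`, in which O1-C5 rises to a double bond. The other product `O=C[C@]1(Cl)[CH:7]=[CH:9][CH:4]=[CH:3]C1` is a cyclohexadiene, in which C4-C3 rises to a double bond, C7-C9 rises to a double bond, and C9-C4 drops to a single bond.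

Each reaction energy is taken between the separate, relaxed molecules of the two sides; all energies are electronic energies in the gas phase; the geometries come from B3LYP-D3(BJ)/def2-SVP and stay the same at both levels. From B3LYP-D3(BJ)/def2-SVP to ωB97M-V/def2-TZVP this step's reaction energy goes from -7.2 kcal/mol to -4.9 kcal/mol, a shift of +2.3 kcal/mol. Within the class, over 384 counted steps, the same change of level shifts the reaction energy by +1.5 kcal/mol in the median, by +0.7 kcal/mol to +2.7 kcal/mol in eight of ten; this step is among those counted and lies inside that span. On a further step of the class, the estimate of the reaction energy at ωB97M-V/def2-TZVP is the value at B3LYP-D3(BJ)/def2-SVP plus 1.5 kcal/mol, give or take 1.2 kcal/mol, as far as that span reaches from the median; it is the shift's spread that the margin measures: how near either level comes to the true value is another matter. Applied to this step, the rule turns -7.2 kcal/mol into -5.7 kcal/mol (plus 1.5 kcal/mol); the value computed at ωB97M-V/def2-TZVP is -4.9 kcal/mol, 0.8 kcal/mol away, inside the margin.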